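`CC[C:8]#[N+:1][O-:6].C/[CH:2]=[CH:7]/C=O`

Two bonds have to be made in this reaction: C8-C2 forms between the carbon end of a three-atom chain and one alkene carbon, and O6-C7 forms between the oxygen end of that chain and the other alkene carbon. In the same step, C8-N1 drops from a triple to a double bond and C2-C7 drops to a single bond. No atom leaves either molecule.

The three-atom chain belongs to `CC[C:8]#[N+:1][O-:6]`. An ethyl group stands on C8, which is joined to N1, and N1 is joined to the terminal oxygen O6. As drawn, N1 carries a formal positive charge and O6 a formal negative one. The alkene partner is crotonaldehyde, `C/[CH:2]=[CH:7]/C=O`. Its alkene carbon C2 carries a methyl group and one hydrogen, and C7 carries a formyl group and one hydrogen. The methyl and formyl groups are drawn trans across the double bond.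

At the transition state the reacting atoms form a ring of five atoms, and the formyl group's carbonyl is s-cis to the reacting C2-C7 double bond.

The product is `CC[C:8]1=[N:1][O:6][C@H:7](C=O)[C@H:2]1C`, and it has a five-membered ring that runs C8, N1, O6, C7, C2 and back to C8. It carries no formal charges as drawn. All three groups end up as substituents on the ring, on three neighbouring ring carbons. The ethyl group stays on C8, which is bonded to N1 and C2. The methyl group stays on C2, which lies between C8 and C7. The formyl group stays on C7, which is bonded to the ring oxygen O6. C2 and C7 each keep one hydrogen and are drawn as stereocentres.

As drawn, this reaction is a 1,3-dipolar cycloaddition of a nitrile oxide to an alkene; a card of that class is counted over 30 such reactions that we have computed ourselves, each with a path that joins its two ends; all of them pair a nitrile oxide with an (E)-1,2-disubstituted alkene, come from parent structures in which the group on the nitrile oxide's carbon and the (E) group across the double bond from the methyl group are varied, and have 9 to 11 non-hydrogen atoms in all. Energies are electronic energies at ωB97M-V/def2-TZVP//B3LYP-D3(BJ)/def2-SVP in the gas phase; a barrier counts from the separated molecules. Eight of ten barriers of the card lie between 8.8 kcal/mol and 14.7 kcal/mol; the median is 11.7 kcal/mol. With each member left out in turn, the median of the others misses its barrier by 2.4 kcal/mol on the mean and comes within two kcal/mol for 43% of them. The card's estimate for this reaction, made without it, comes to 11.4 kcal/mol. Its calculated barrier is 13.0 kcal/mol. Against the card's middle eight tenths this barrier lies inside the span. At 1.6 kcal/mol too low, the estimate's miss is smaller than the card's mean error of 2.4 kcal/mol. At the saddle point, for C8-C2 eight of ten of the card's reactions have 2.12 Å to 2.23 Å, the card estimates 2.20 Å, and the calculation gives 2.09 Å; for O6-C7 eight of ten of the card's reactions have 2.19 Å to 2.61 Å, the card estimates 2.38 Å, and the calculation gives 2.39 Å. As judged by how far its bonds have changed, the saddle point is early.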